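In `c1ccc(-[c:7]2[n:1][n:2][n:8](-c3cccnc3)[n:9]2)cc1>>c1ccc([C:7]#[N+:9][N-:8]c2cccnc2)cc1.[N:1]#[N:2]`, the bonds that have to break are C7-N1 and N8-N2, and the drawing shows no new bond between atoms that are unbonded in the reactant. The step drawn here, read from left to right, is a loss of dinitrogen from a 2-substituted tetrazole to a nitrile imine.

The reactant holds a five-membered ring of one carbon and four nitrogens, running C7, N1, N2, N8, N9 and back to C7. C7 bears a phenyl group. N8 bears a pyridine ring, joined through a ring carbon that is separated from the pyridine nitrogen by one carbon. N1, N2 and N9 carry no substituent. The two bonds that break lie on either side of the pair N1 and N2. That pair leaves as dinitrogen, with N2-N1 drawn as a triple bond. What remains is an open chain of three atoms, C7, N9 and N8, with the phenyl group at the carbon end and the pyridine ring at the nitrogen end. In this chain C7-N9 is drawn as a triple bond, N9 bears a formal positive charge and N8 a formal negative charge. The reactant bears no formal charge on any atom.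

The barriers told here are electronic energies, all at B3LYP-D3(BJ)/def2-SVP; each barrier stands above the reactant at its lowest located minimum; the structures are the gas-phase ones throughout, and a solvent model is laid on them in single-point calculations. This step's barrier stands at 37.1 kcal/mol in the gas phase and at 37.9 kcal/mol in a conductor-like polarizable continuum model of toluene: the change of medium shifts the barrier by +0.8 kcal/mol. Among the steps counted for the class, 274 in all, the same change of medium shifts the barrier by +1.7 kcal/mol in the median, and by +0.6 kcal/mol to +2.0 kcal/mol in eight of ten; this step, itself counted, lies within that span. Turning to a further step of this class, the barrier in the gas phase plus 1.7 kcal/mol serves as the estimate of the one in the conductor-like model of toluene; the margin on that is 1.1 kcal/mol (so far does the span reach from its median); such a margin leaves the continuum model's own error aside; with 1.1 kcal/mol of margin on 1.7 kcal/mol, eight cases of ten share the sign of the shift, while its size runs from +0.6 kcal/mol to +2.0 kcal/mol. Worked through for this step, 37.1 kcal/mol plus 1.7 kcal/mol equals 38.8 kcal/mol; the barrier computed in the conductor-like model of toluene is 37.9 kcal/mol; the gap, 0.9 kcal/mol, lies inside the margin; with nothing added the gap would be 0.8 kcal/mol: on this step the rule does worse than leaving the barrier as it is.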